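`NC(=O)[CH:6]=[CH2:4].N#Cc1cccc([C:8](=[O:10])[O:2][OH:1])c1`

We have three bonds to make, C4-O1, C6-O1 and H1-O10, and two to break, O1-H1 and O1-O2, and we write them into the step on the board: `NC(=O)[CH:6]=[CH2:4].N#Cc1cccc([C:8](=[O:10])[O:2][OH:1])c1>>NC(=O)[C@H:6]1[CH2:4][O:1]1.N#Cc1cccc([C:8]([OH:10])=[O:2])c1`. As drawn, from left to right, this step is an epoxidation of an alkene by a peracid (the Prilezhaev reaction).

Let us read the two sides. In `[CH2:4]=[CH:6]C(N)=O`, C4 and C6 share the double bond and C6 carries the amide group. In `N#Cc1cccc([C:8](=[O:10])[O:2][OH:1])c1`, a chain runs from C8 through O2 to O1, O1 holds H1, and O10 is the carbonyl oxygen on C8. On the right, O1 bridges C4 and C6 in a three-membered ring, and the former H1 is bonded to O10 in the acid. C4-C6 drops to a single bond, O2-C8 rises to a double bond, and C8-O10 drops to a single bond.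

We work with one set of geometries: the saddle point, with the amide carbonyl group s-trans to the reacting double bond, and the minima on both sides are optimised at B3LYP-D3(BJ)/def2-SVP, and every other level is a single point on those geometries. How high does the saddle point stand above the separated molecules? How far does that number differ from level to level? And what reaction energy comes with each level?

We agree on one convention: read every energy as electronic energy at B3LYP-D3(BJ)/def2-SVP in the gas phase unless the sentence names something else, and every barrier as measured from the separated molecules. For the climb to the saddle point, the calculation gives a barrier of 12.1 kcal/mol in electronic energy above the separated molecules at B3LYP-D3(BJ)/def2-SVP in the gas phase. For the two sides of the step, we note a reaction energy in electronic energy between the separate, relaxed molecules of the two sides at B3LYP-D3(BJ)/def2-SVP in the gas phase that comes to -49.8 kcal/mol.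

Now we change the basis set and keep the rest of the recipe, and on the same geometries we arrive at a barrier of 10.1 kcal/mol in electronic energy above the separated molecules at B3LYP-D3(BJ)/6-31G(d)//B3LYP-D3(BJ)/def2-SVP in the gas phase. Beside it we write a reaction energy in electronic energy between the separate, relaxed molecules of the two sides at B3LYP-D3(BJ)/6-31G(d)//B3LYP-D3(BJ)/def2-SVP in the gas phase that comes to -48.3 kcal/mol. In electronic energy in the gas phase, the change from B3LYP-D3(BJ)/def2-SVP to B3LYP-D3(BJ)/6-31G(d)//B3LYP-D3(BJ)/def2-SVP lowers the barrier, counted from the separated molecules, by 2.0 kcal/mol.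

Another level uses that basis set, and on those geometries it delivers a barrier of 14.1 kcal/mol in electronic energy above the separated molecules at B3LYP/6-31G(d)//B3LYP-D3(BJ)/def2-SVP in the gas phase. The two sides of the step stand at a reaction energy in electronic energy between the separate, relaxed molecules of the two sides at B3LYP/6-31G(d)//B3LYP-D3(BJ)/def2-SVP in the gas phase that comes to -48.3 kcal/mol. In electronic energy in the gas phase, the change from B3LYP-D3(BJ)/def2-SVP to B3LYP/6-31G(d)//B3LYP-D3(BJ)/def2-SVP raises the barrier, counted from the separated molecules, by 2.0 kcal/mol.

We turn to another functional and another basis set, where the calculation has a barrier of 17.1 kcal/mol in electronic energy above the separated molecules at PBE0-D3(BJ)/def2-TZVP//B3LYP-D3(BJ)/def2-SVP in the gas phase. Next to it goes a reaction energy in electronic energy between the separate, relaxed molecules of the two sides at PBE0-D3(BJ)/def2-TZVP//B3LYP-D3(BJ)/def2-SVP in the gas phase that comes to -52.7 kcal/mol. In electronic energy in the gas phase, the change from B3LYP-D3(BJ)/def2-SVP to PBE0-D3(BJ)/def2-TZVP//B3LYP-D3(BJ)/def2-SVP raises the barrier, counted from the separated molecules, by 5.0 kcal/mol.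

Two levels remain on the board, and they share one functional. The one on the split-valence basis set we began with yields a barrier of 22.2 kcal/mol in electronic energy above the separated molecules at ωB97X-D/def2-SVP//B3LYP-D3(BJ)/def2-SVP in the gas phase. With it comes a reaction energy in electronic energy between the separate, relaxed molecules of the two sides at ωB97X-D/def2-SVP//B3LYP-D3(BJ)/def2-SVP in the gas phase that comes to -55.7 kcal/mol. In electronic energy in the gas phase, the change from B3LYP-D3(BJ)/def2-SVP to ωB97X-D/def2-SVP//B3LYP-D3(BJ)/def2-SVP raises the barrier, counted from the separated molecules, by 10.1 kcal/mol.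

The remaining level yields a barrier of 20.9 kcal/mol in electronic energy above the separated molecules at ωB97X-D/6-311+G(d,p)//B3LYP-D3(BJ)/def2-SVP in the gas phase. We add a reaction energy in electronic energy between the separate, relaxed molecules of the two sides at ωB97X-D/6-311+G(d,p)//B3LYP-D3(BJ)/def2-SVP in the gas phase that comes to -54.0 kcal/mol. In electronic energy in the gas phase, the change from B3LYP-D3(BJ)/def2-SVP to ωB97X-D/6-311+G(d,p)//B3LYP-D3(BJ)/def2-SVP raises the barrier, counted from the separated molecules, by 8.8 kcal/mol.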